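`C/[CH:3]=[CH:7]/[CH-:1][N+:8]#[C:9]c1ccc(F)cc1`

A methyl group sits on C3 and a para-fluorophenyl group on C9, the two end atoms of the open chain in `C/[CH:3]=[CH:7]/[CH-:1][N+:8]#[C:9]c1ccc(F)cc1>>C[C@H:3]1[CH:7]=[CH:1][N:8]=[C:9]1c1ccc(F)cc1`. The step drawn here, read from left to right, is a 1,5-electrocyclisation of a C-vinyl nitrile ylide. In the reactant the five atoms C3, C7, C1, N8 and C9 run in a row. C3 carries one hydrogen beside its methyl group and is joined to C7 by a double bond, drawn E. C7 and C1 each carry one hydrogen. C1 bears the formal negative charge and N8 the formal positive charge, and N8 is tied to C9 by a triple bond. C9 carries no hydrogen. The new bond is C9-C3: it forms between the two chain ends and closes a five-membered ring. C7-C3 drops to a single bond, and C1-C7 rises to a double bond. The carbon-nitrogen triple bond appears in the product as a carbon-nitrogen double bond, and both formal charges are gone. C3 is now a ring carbon with four single bonds, drawn as a stereocentre and holding its methyl group and its hydrogen. The geometries come from B3LYP-D3(BJ)/def2-SVP; the barriers, electronic energies in the gas phase, count from the reactant at its lowest located minimum. This step's barrier is 12.0 kcal/mol at B3LYP-D3(BJ)/def2-SVP and 9.1 kcal/mol at ωB97M-V/def2-TZVP: it moves by -2.9 kcal/mol. Computed alike, 145 steps of its class show a median move of -2.7 kcal/mol; the middle eight tenths reach from -3.6 kcal/mol to -2.0 kcal/mol: this step lies inside that span. The ωB97M-V/def2-TZVP barrier of a next step computed alike is estimated from its B3LYP-D3(BJ)/def2-SVP barrier by adding the class's median, and 0.9 kcal/mol is the allowance: no fewer than eight of ten counted steps lay within the allowance. If nothing is added, this step's barrier at B3LYP-D3(BJ)/def2-SVP is 2.9 kcal/mol off the one at ωB97M-V/def2-TZVP; the sum with the median, 9.3 kcal/mol, is 0.2 kcal/mol off, within the allowance. This step is one of the 145 steps counted.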